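`COC(=O)[N-:9][N+:1](C)=[CH2:5].FC(F)(F)[C:7]#[CH:4]>>COC(=O)[N:9]1[N:1](C)[CH2:5][C:7](C(F)(F)F)=[CH:4]1`

`COC(=O)[N-:9][N+:1](C)=[CH2:5].CO[C:7]#[CH:4]>>COC(=O)[N:9]1[N:1](C)[CH2:5][C:7](OC)=[CH:4]1`

The pair shown is made of two reactions of a single class: each time, from left to right as drawn, a 1,3-dipolar cycloaddition of an azomethine imine to an alkyne.

Same in both: the azomethine imine on the left-hand side. Its methylene end C5 is double-bonded to N1, N1 carries a methyl group and a formal positive charge, and N9 carries the ester group and a formal negative charge. Beside it stands a terminal alkyne, C7 triple-bonded to C4, with a hydrogen on C4. The right-hand side is one molecule, a five-membered ring with no formal charges. Going round it: N9, N1, C5, C7, C4, and back to N9. Two bonds are new there, C5-C7 and N9-C4. C5-N1 is double on the left and single on the right; C7-C4 is triple on the left and double on the right. No link between two atoms is gone as drawn.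

The one change is the group on C7: a trifluoromethyl group, joined through its carbon, in the trifluoromethyl member, and a methoxy group, joined through its oxygen, in the methoxy member. On the left-hand side it stands on the alkyne carbon C7. On the right-hand side it stands on the ring carbon C7, with C5 and C4 as neighbours. Either way it is directly on an atom whose bonds change.

Structures are not part of the comparison: reactants and products are the gas-phase ones in both media; one definition serves both members: right-hand side less left-hand side, taken between the separate, relaxed molecules of the two sides; two reaction energies within 1.0 kcal/mol of each other are too close to call; otherwise the more negative one is named as the lower; the level B3LYP-D3(BJ)/def2-SVP and electronic energy are common to the four reaction energies.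

The trifluoromethyl member's reaction energy in the gas phase amounts to -77.0 kcal/mol, the methoxy member's to -70.9 kcal/mol; the difference comes to 6.1 kcal/mol, and the lower value belongs to the trifluoromethyl member.

In a conductor-like polarizable continuum model of toluene the trifluoromethyl member shows a reaction energy of -74.1 kcal/mol, the methoxy member one of -68.0 kcal/mol, so that the trifluoromethyl member lies 6.1 kcal/mol lower.

The methoxy member's reaction energy less the trifluoromethyl member's equals the energy of an exchange on paper, in which the methoxy member's reaction runs forwards and the trifluoromethyl member's backwards.

The step from the gas phase to the conductor-like model of toluene changes the reaction energy of the trifluoromethyl member by +2.9 kcal/mol and that of the methoxy member by +2.9 kcal/mol: the difference stays at +6.1 kcal/mol, the same to the tenth.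

For 263 counted pairs from 257 reactions of the class, by size, reaction energies shift by 3.1 kcal/mol in the median and differences change by 0.3 kcal/mol; eight in ten differences change by no more than 0.7 kcal/mol; a lower member is named in the gas phase in 197 pairs; in the conductor-like model of toluene that member stays lower in 191, gives way in none, and the call is too close in 6; this pair was itself counted for the class.

If a pair is a new one of this class, carry the difference in the gas phase over unchanged; eight times out of ten the difference in the conductor-like model of toluene lies within 0.7 kcal/mol of that; of the 197 ranked pairs the ranking survives in 191; one reaction energy alone shifts by 3.1 kcal/mol in the median, at least double the 0.3 kcal/mol of a difference; agreement between the two settings is counted; the accuracy of the continuum model is a separate matter.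

In this pair the difference is the same to the tenth at both settings, within the rule's 0.7 kcal/mol; in the gas phase as in the conductor-like model of toluene, the lower reaction energy belongs to the trifluoromethyl member.

How often such an estimate holds was counted on some computed cases of the class; for further cases it may hold less often.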